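What can be trusted before any energy is quoted? Only the drawing. In `[H]/N=[C:3](\C)[CH2:4][CH2:2][NH2:6]` the carbon C3 carries an imine nitrogen with its hydrogen, a methyl group, and the methylene C4. C4 is bonded to a second methylene, C2, and C2 bears the amino nitrogen N6. The chain from C3 to N6 therefore runs over two saturated carbons, and N6 has no bond to C3 in the reactant.

The products are `[CH2:4]=[CH2:2]` and `[H]/N=[C:3](\C)[NH2:6]`. Reading them against the reactant tells which bonds are involved. C3-N6 forms. C4-C3 breaks, and C2-N6 breaks as well. The two methylene carbons leave as one molecule, and C4-C2 rises to a double bond. The imine nitrogen and the methyl group stay on C3 in both drawings. At the saddle point the reacting atoms C3, C4, C2 and N6 form a ring of four atoms.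

A sceptic now asks what a barrier for this step means at all. From which structure is it counted, in which kind of energy, and on whose geometries? The convention has to be fixed before a number is allowed in: the level is B3LYP-D3(BJ)/def2-SVP in the gas phase and the energies are given in electronic energy, unless something else is named; a barrier is counted from the minimum at the reactant end of the path.

How high is the climb at the geometry's own level, and where does the product side lie? For the saddle point the calculation finds a barrier in electronic energy above the minimum at the reactant end of the path at B3LYP-D3(BJ)/def2-SVP in the gas phase that comes to 70.6 kcal/mol. Across the whole step it gives a reaction energy in electronic energy between the minima at the two ends of the path at B3LYP-D3(BJ)/def2-SVP in the gas phase that comes to 10.4 kcal/mol.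

What part does the dispersion term play in that barrier? The single point with the term left out yields a barrier in electronic energy above the minimum at the reactant end of the path at B3LYP/def2-SVP//B3LYP-D3(BJ)/def2-SVP in the gas phase that comes to 71.8 kcal/mol. Set against the geometry's own level, at B3LYP-D3(BJ)/def2-SVP, in electronic energy, the D3(BJ) dispersion term lowers the barrier, counted from the minimum at the reactant end of the path, by 1.1 kcal/mol. The accompanying value for the products is a reaction energy in electronic energy between the minima at the two ends of the path at B3LYP/def2-SVP//B3LYP-D3(BJ)/def2-SVP in the gas phase that comes to 8.9 kcal/mol.

Which number appears when the same optimised structures are handed to another level by name? One such single point returns a barrier in electronic energy above the minimum at the reactant end of the path at M06-2X/def2-TZVP//B3LYP-D3(BJ)/def2-SVP in the gas phase that comes to 74.3 kcal/mol. For the difference, in electronic energy in the gas phase, the change from B3LYP-D3(BJ)/def2-SVP to M06-2X/def2-TZVP//B3LYP-D3(BJ)/def2-SVP raises the barrier, counted from the minimum at the reactant end of the path, by 3.7 kcal/mol. The products then come with a reaction energy in electronic energy between the minima at the two ends of the path at M06-2X/def2-TZVP//B3LYP-D3(BJ)/def2-SVP in the gas phase that comes to 11.8 kcal/mol.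

One further level remains to be asked. Its computed result for the products is a reaction energy in electronic energy between the minima at the two ends of the path at ωB97M-V/def2-TZVP//B3LYP-D3(BJ)/def2-SVP in the gas phase that comes to 11.5 kcal/mol. The saddle point has a barrier in electronic energy above the minimum at the reactant end of the path at ωB97M-V/def2-TZVP//B3LYP-D3(BJ)/def2-SVP in the gas phase that comes to 74.5 kcal/mol. As for the distance from the starting value, in electronic energy in the gas phase, the change from B3LYP-D3(BJ)/def2-SVP to ωB97M-V/def2-TZVP//B3LYP-D3(BJ)/def2-SVP raises the barrier, counted from the minimum at the reactant end of the path, by 3.9 kcal/mol.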